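Which bonds have to be made and broken in `C/[CH:7]=[C:3](/C)[NH:5][C:2](=O)[NH2:8]>>[H]/[N:5]=[C:3](/C)[CH2:7]C.O=[C:2]=[NH:8]`? C7-H8 forms, while N8-H8 and N5-C2 break. Read off the structures, H8 leaves N8 and ends on C7, and C2 parts from N5 and stays with N8 and its oxygen. C2-N8 rises to a double bond, N5-C3 rises to a double bond, and C3-C7 drops to a single bond. One molecule gives two: one holds N5, C3 and C7, the other holds C2, N8 and the oxygen. At the saddle point the reacting atoms form a ring of six atoms.

What has to be known before any number can be trusted? To start with, where the structures come from: the saddle point and the minima on both sides were optimised at B3LYP-D3(BJ)/def2-SVP, and each other level is a single point on those geometries. Three questions remain open. How far does the barrier shift from level to level, and in which direction? How high is it at each level? What separates the two ends of the path? The level is B3LYP-D3(BJ)/def2-SVP in the gas phase and the energies are given in electronic energy, unless something else is named; a barrier is counted from the minimum at the reactant end of the path.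

Start with the shifts, and with one term alone: does the dispersion term count for this barrier? At B3LYP-D3(BJ)/def2-SVP, in electronic energy, the D3(BJ) dispersion term moves the barrier, counted from the minimum at the reactant end of the path, by 0.6 kcal/mol, which counts as about the same. Then come the two remaining single points, each of which needs its own check. In electronic energy in the gas phase, the change from B3LYP-D3(BJ)/def2-SVP to M06-2X/def2-TZVP//B3LYP-D3(BJ)/def2-SVP raises the barrier, counted from the minimum at the reactant end of the path, by 3.4 kcal/mol. The other one gets the same scrutiny: in electronic energy in the gas phase, the change from B3LYP-D3(BJ)/def2-SVP to ωB97M-V/def2-TZVP//B3LYP-D3(BJ)/def2-SVP raises the barrier, counted from the minimum at the reactant end of the path, by 1.9 kcal/mol.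

A shift alone leaves the height open, and a sceptic wants the heights themselves. On the geometries optimised at B3LYP-D3(BJ)/def2-SVP, the saddle point's and those of the minima on both sides, the barrier in electronic energy above the minimum at the reactant end of the path in the gas phase comes to 56.8 kcal/mol at B3LYP-D3(BJ)/def2-SVP, 57.3 kcal/mol at B3LYP/def2-SVP, 60.1 kcal/mol at M06-2X/def2-TZVP and 58.6 kcal/mol at ωB97M-V/def2-TZVP.

Now the two ends of the path, asked about in the same order. The answer opens with a reaction energy in electronic energy between the minima at the two ends of the path at B3LYP-D3(BJ)/def2-SVP in the gas phase that comes to 19.5 kcal/mol. Beside it stands a reaction energy in electronic energy between the minima at the two ends of the path at B3LYP/def2-SVP//B3LYP-D3(BJ)/def2-SVP in the gas phase that comes to 18.1 kcal/mol. Next comes a reaction energy in electronic energy between the minima at the two ends of the path at M06-2X/def2-TZVP//B3LYP-D3(BJ)/def2-SVP in the gas phase that comes to 17.8 kcal/mol. The fourth value is a reaction energy in electronic energy between the minima at the two ends of the path at ωB97M-V/def2-TZVP//B3LYP-D3(BJ)/def2-SVP in the gas phase that comes to 16.4 kcal/mol.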